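`Cl[C:1]([CH:3]=[CH2:2])=[CH2:9].COC(=O)C[CH:6]=[O:5]`

I start with the ring: six reacting atoms, C9, C1, C3, C2, O5 and C6, in an endo transition state. I write the step down: `Cl[C:1]([CH:3]=[CH2:2])=[CH2:9].COC(=O)C[CH:6]=[O:5]>>COC(=O)C[C@H:6]1[CH2:9][C:1](Cl)=[CH:3][CH2:2][O:5]1`. I read it atom by atom. C9, C1, C3 and C2 belong to the chlorinated chain, and O5 and C6 are the aldehyde end of the ester. C9-C6 forms. C2-O5 forms. C9-C1 drops to a single bond, and so does C3-C2. C1-C3 rises to a double bond. C6-O5 drops to a single bond. The chlorine stays on C1, and the ester group stays on the side chain at C6. The step drawn here, read from left to right, is a hetero-Diels-Alder reaction of a diene with a heterodienophile.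

So what do I mean by the barrier of this step? How high is the saddle point, and in which kind of energy? How far does the number move when I swap the kind of energy, the level or the medium?

I fix my convention: unless something else is named, barriers are counted from the separated molecules and given in electronic energy, in the gas phase, at ωB97M-V/def2-TZVP//B3LYP-D3(BJ)/def2-SVP. The saddle point carries a 21.3 kcal/mol barrier at ωB97M-V/def2-TZVP//B3LYP-D3(BJ)/def2-SVP in the gas phase, in electronic energy, above the separated molecules.

Now I go through the kinds of energy, one at a time. Zero-point energy is the vibrational energy that a molecule keeps even in its lowest quantum state. With that term included, I write down a 23.5 kcal/mol barrier at ωB97M-V/def2-TZVP//B3LYP-D3(BJ)/def2-SVP in the gas phase, in electronic energy with zero-point energy, above the separated molecules. Enthalpy is the next kind, and I note a 22.5 kcal/mol barrier at ωB97M-V/def2-TZVP//B3LYP-D3(BJ)/def2-SVP in the gas phase, in enthalpy, above the separated molecules. Then free energy: I reach a 37.5 kcal/mol barrier at ωB97M-V/def2-TZVP//B3LYP-D3(BJ)/def2-SVP in the gas phase, in free energy (harmonic, 1 atm), above the separated molecules. Next I change the standard state and keep the harmonic treatment, which leaves me with a 35.6 kcal/mol barrier at ωB97M-V/def2-TZVP//B3LYP-D3(BJ)/def2-SVP in the gas phase, in free energy (harmonic, 1 M), above the separated molecules. With the low modes treated the other way, I land on a 37.9 kcal/mol barrier at ωB97M-V/def2-TZVP//B3LYP-D3(BJ)/def2-SVP in the gas phase, in free energy (low modes after Grimme, 1 atm), above the separated molecules. That treatment at the other standard state brings me to a 36.0 kcal/mol barrier at ωB97M-V/def2-TZVP//B3LYP-D3(BJ)/def2-SVP in the gas phase, in free energy (low modes after Grimme, 1 M), above the separated molecules.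

Now I keep the geometries and change the level. On the geometries optimised at B3LYP-D3(BJ)/def2-SVP, the saddle point's and those of the minima on both sides, the barrier in electronic energy above the separated molecules in the gas phase comes to 15.3 kcal/mol at B3LYP-D3(BJ)/def2-SVP, 24.5 kcal/mol at B3LYP/6-31G(d), 13.4 kcal/mol at PBE0-D3(BJ)/def2-SVP and 21.3 kcal/mol at ωB97M-V/def2-TZVP. I set each one against the level of the geometry. Going from B3LYP-D3(BJ)/def2-SVP to B3LYP/6-31G(d)//B3LYP-D3(BJ)/def2-SVP, in electronic energy in the gas phase, raises the barrier, counted from the separated molecules, by 9.2 kcal/mol. Then the second comparison: going from B3LYP-D3(BJ)/def2-SVP to PBE0-D3(BJ)/def2-SVP//B3LYP-D3(BJ)/def2-SVP, in electronic energy in the gas phase, lowers the barrier, counted from the separated molecules, by 1.9 kcal/mol.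

The medium comes last. I take the two models of one solvent, then the two of the other. The barrier, counted from the separated molecules, rises by 1.9 kcal/mol on the way from the gas phase into a conductor-like polarizable continuum model of acetonitrile, at B3LYP-D3(BJ)/def2-SVP, in electronic energy. Beside it, the barrier, counted from the separated molecules, rises by 1.5 kcal/mol on the way from the gas phase into the SMD (solvation model based on density) continuum model of acetonitrile, at B3LYP-D3(BJ)/def2-SVP, in electronic energy. Now the other solvent: the barrier, counted from the separated molecules, rises by 1.1 kcal/mol on the way from the gas phase into a conductor-like polarizable continuum model of toluene, at B3LYP-D3(BJ)/def2-SVP, in electronic energy. And with the second model, the barrier, counted from the separated molecules, moves by 0.9 kcal/mol on the way from the gas phase into the SMD (solvation model based on density) continuum model of toluene, at B3LYP-D3(BJ)/def2-SVP, in electronic energy: the two values count as about the same.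

Where does the step lead? The step shows a reaction energy of -22.3 kcal/mol at B3LYP-D3(BJ)/def2-SVP in the gas phase, in electronic energy, between the minima at the two ends of the path. The same step carries a reaction energy of -24.9 kcal/mol at ωB97M-V/def2-TZVP//B3LYP-D3(BJ)/def2-SVP in the gas phase, in electronic energy, between the minima at the two ends of the path.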